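What happens in the step `C/[N:5]=[C:7](\C)[CH-:6][N+:4]#[C:1]c1cccc(C(F)(F)F)c1>>C[n:5]1[c:7](C)[cH:6][n:4][c:1]1-c1cccc(C(F)(F)F)c1`, and how high is its barrier?

Start from the groups on the structures as drawn. N5 carries a methyl group and is joined by a double bond to C7, which carries the second methyl group. C7 is also joined to C6, a carbon with one hydrogen and the formal negative charge. C6 is joined to N4, which bears the formal positive charge and a triple bond to C1. C1 carries a phenyl ring with a trifluoromethyl group in the meta position. The reactant is therefore an open chain running N5, C7, C6, N4, C1, with opposite formal charges on neighbouring atoms in its middle and with N5 and C1 at its two ends.

Product and reactant hold the same atoms, so this is a reorganisation of one molecule: nothing enters and nothing leaves. The two ends of the chain join, and C1-N5 forms. The product as drawn is an imidazole, with a five-membered ring and no formal charges. Written with alternating bonds, that ring has a double bond between C6 and C7, a single bond between C7 and N5, and a double bond between C1 and N4. No bond breaks outright. The methyl groups stay on N5 and C7, the hydrogen stays on C6, and the substituted phenyl ring stays on C1.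

How high is the climb from the open chain to the saddle point on the way to this ring?

Energies are electronic, at B3LYP-D3(BJ)/def2-SVP; the barrier is counted from the minimum at the reactant end of the path; each number in a solvent rests on single points at the gas-phase geometries and is set against the gas phase; 0.5 kcal/mol or less counts as about the same.

For this step the calculation finds a barrier of 1.1 kcal/mol in the gas phase.

In acetonitrile the conductor-like model raises the barrier by 0.7 kcal/mol and SMD raises it by 0.8 kcal/mol.

In toluene the conductor-like model raises the barrier by 0.3 kcal/mol and SMD raises it by 0.5 kcal/mol: both count as about the same as in the gas phase.

In the conductor-like model the barrier comes out about the same in acetonitrile and in toluene: 0.4 kcal/mol apart.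

The charges are IAO charges.

The labelled atoms are N5, C7, C6, N4 and C1, the atoms of the chain as drawn, and the bonds that change at them are C1-N5, which forms, C6-C7, which rises to a double bond, C7-N5, which drops to a single bond, and C1-N4, which drops to a double bond.

Signs aside, the labelled atoms bear 0.18 e more charge at the transition state than at the reactant end of the path.

Take 100 steps computed alike whose labelled atoms bear over 0.10 e more charge, signs aside, at the transition state: acetonitrile in the conductor-like model lowers the barrier in 62 of them, leaves it about the same in 21 and raises it in 17; this step is among the 17 with the higher barrier; in SMD acetonitrile raises this step's barrier.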